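Start with what the forecaster could see, and what it could not. It had the structures in front of it, the list of bonds that change, the level and the medium. It had no number of the calculation: no energy, no length, no bond order. You sit in the same seat for the next few lines, so look at the reaction as drawn: `C=[C:5]([CH:9]=O)[C:3](C)(C)[OH:8]>>C=[C:5]=[C:3](C)C.O=[CH:9][OH:8]`.

What can you read off that drawing? C3 is a carbon with two methyl groups and a hydroxyl group, and the oxygen of that hydroxyl group is O8. C5 is bonded to C3, and it carries a methylene end and a formyl group whose carbon is C9. On the right you find two molecules: an allene with both methyl groups still on C3, and formic acid, in which O8 now sits on C9.

Which bonds have to change? C9-O8 forms. C5-C9 breaks, and C3-O8 breaks. C3-C5 rises to a double bond. So one bond forms, two break, and one changes its order. How many atoms take part in the ring at the transition state? Four: C3, C5, C9 and O8.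

What did the forecaster make of this? The forecaster pictured O8 swinging a lone pair onto C9 with the two old bonds letting go. It reasoned that the ring of four atoms would make this transfer of the formyl group costly. It expected the two methyl groups on C3 to ease the loosening of C3-O8. The forecaster concluded that breaking a carbon-carbon and a carbon-oxygen sigma bond in one ring should still set the height of the barrier. And the transition state? The forecaster expected C9-O8 to be fairly well formed there. It expected C5-C9 to be stretched. The whole geometry should sit about midway between reactant and products.

Now you can leave that seat and turn to the calculation. For the energies, barriers are counted from the minimum at the reactant end of the path; unless something else is named they are given in electronic energy, in the gas phase, at B3LYP-D3(BJ)/def2-SVP. How high is the climb, then? The calculation gives a 61.4 kcal/mol barrier in electronic energy above the minimum at the reactant end of the path at B3LYP-D3(BJ)/def2-SVP in the gas phase. The blind forecast of 43.0 kcal/mol for the barrier in electronic energy above the minimum at the reactant end of the path at B3LYP-D3(BJ)/def2-SVP in the gas phase lies 18.4 kcal/mol under the calculated value. And where does the path end? The step comes with a reaction energy of 9.3 kcal/mol in electronic energy between the minima at the two ends of the path at B3LYP-D3(BJ)/def2-SVP in the gas phase.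

Now go through the transition state bond by bond. Take the bond that is being made. It has an end point: C9-O8 at 1.34 Å at the product end of the path. On the way there, the saddle point has C9-O8 at 1.59 Å at the transition state. The forecast of 1.80 Å for C9-O8 is 0.21 Å longer than the calculated value. What about the carbon-carbon bond that breaks? It starts from C5-C9 at 1.50 Å at the reactant end of the path and stands at C5-C9 at 1.62 Å at the transition state. The forecast of 2.05 Å for C5-C9 is 0.43 Å longer than the calculated value. The remaining bond runs from C3-O8 at 1.43 Å at the reactant end of the path to C3-O8 at 2.11 Å at the transition state.

You can also ask what moves as the molecule crosses the saddle point. The structure carries a single imaginary frequency of 470i cm-1. Which bond dominates that motion? Of the stretching of the three forming and breaking bonds in the imaginary mode, C3-O8 makes up 52%, and of the stretching of the three forming and breaking bonds in the imaginary mode, C5-C9 makes up 13%.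

One convention comes in here, for everything that remains: bond orders are Wiberg bond orders in the IAO basis and charges are IAO charges. The optimised structure has a bond order of 0.66 for C9-O8 at the transition state, a bond order of 0.74 for C5-C9 and a bond order of 0.26 for C3-O8. Beside them stands a bond order of 1.17 for C3-C5.

Do the atoms of the new bond change their charges? The reactant side shows C9 with a charge of 0.25 e at the reactant end of the path, and the saddle point shows C9 with a charge of 0.33 e at the transition state. For the oxygen, the same comparison sets O8 with a charge of -0.54 e at the reactant end of the path beside O8 with a charge of -0.58 e at the transition state.

How far has each bond come? C3-O8 has covered 72% of the way to its product bond order, and C9-O8 has covered 59% of the way to its product bond order. For the carbon-carbon bond, C5-C9 has covered 27% of the way to its product bond order. As for the sequence, along the path C9-O8 changes before C5-C9, and along the path C5-C9 lags behind C3-O8. Is there an intermediate on the way? The path runs in one stage, and the saddle point has a synchronicity of 0.75 at the transition state. The three forming and breaking bonds have made 53% of their change in bond order on average at the transition state. The blind forecast that the transition state would be central holds: the saddle point is central.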